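Which groups sit on or next to the reacting atoms of `[CH:1]#[N+:8][NH-:3].CCOC(=O)/[CH:4]=[CH:2]/C>>CCOC(=O)[C@@H:4]1[CH:1]=[N:8][NH:3][C@H:2]1C`? In the partner `C/[CH:2]=[CH:4]/C(=O)OCC`, C4 carries the ester group and a hydrogen, and C2 carries a methyl group and a hydrogen. These two carbons share a double bond, drawn trans. In the partner `[CH:1]#[N+:8][NH-:3]`, C1 carries one hydrogen, N8 carries no group and bears the formal plus charge, and N3 carries one hydrogen and bears the formal minus charge. C1 and N8 share a triple bond, and N8 and N3 share a single bond.

Which atoms become joined? The product `CCOC(=O)[C@@H:4]1[CH:1]=[N:8][NH:3][C@H:2]1C` links C1 to C4, the carbon with the ester group, and N3 to C2, the carbon with the methyl group. Two bonds form in the same step, C1-C4 and N3-C2. Each end of the chain of C1, N8 and N3 thus meets one end of the carbon-carbon double bond.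

What becomes of the multiple bonds? C1-N8 drops to a double bond, and C4-C2 drops to a single bond. N8-N3 is drawn as a single bond on both sides. The product as drawn has no formal charges on N8 and N3.

What does each atom end up with? C4 and C2 each go from three neighbours to four, and C1 and N3 each go from two neighbours to three. The product is a ring of five atoms: C4, C1, N8, N3 and C2. The ester group stays on C4, the methyl group stays on C2, and C4 and C2 are drawn as stereocentres.

What shape does the passage take? At the saddle point the reacting atoms form a ring of five atoms, and the ester carbonyl group is s-cis to the reacting C4-C2 double bond.

How high is the barrier to this ring closure?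

Each number in a solvent rests on single points at the gas-phase geometries, in electronic energy at B3LYP-D3(BJ)/def2-SVP, and is set against the gas phase; the barrier is counted from the complex of the two partners; up to 0.5 kcal/mol counts as about the same. The calculation gives this step a barrier of 11.3 kcal/mol in the gas phase.

In the conductor-like model acetonitrile lowers the barrier by 0.5 kcal/mol and toluene lowers it by 0.3 kcal/mol: both count as about the same as in the gas phase. In SMD acetonitrile lowers the barrier by 0.4 kcal/mol and toluene lowers it by 0.4 kcal/mol: both count as about the same as in the gas phase. Which of the two continuum models is used, the conductor-like one or SMD, moves the barrier by no more than 0.5 kcal/mol for either solvent.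

By charge is meant the IAO charge. The labelled atoms are C1, N8 and N3 of the chain and C4 and C2 of the drawn double bond; at them C1-C4 and N3-C2 form, C1-N8 drops to a double bond, and C4-C2 drops to a single bond. At the transition state the labelled atoms bear 0.24 e less charge, signs aside, than at the reactant end of the path. Take 100 steps computed alike whose labelled atoms bear over 0.10 e less charge, signs aside, at the transition state: acetonitrile in the conductor-like model lowers the barrier in 30 of them, leaves it about the same in 35 and raises it in 35; this step is among the 35 with about the same barrier; in SMD acetonitrile leaves this step's barrier about the same.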